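The ring of atoms in which the bonds change is assembled from two molecules in `C=C/[CH:6]=[N+:4](/C)[O-:2].[CH2:8]=[O:3]>>C=C[C@H:6]1[N:4](C)[O:2][CH2:8][O:3]1`. The step drawn here, read from left to right, is a 1,3-dipolar cycloaddition of a nitrone to a carbonyl group. On the left stand the nitrone `C=C/[CH:6]=[N+:4](/C)[O-:2]`, with a double bond between C6 and N4, a formal positive charge on N4 and a formal negative charge on O2, and formaldehyde `[CH2:8]=[O:3]`, with a double bond between C8 and O3. On the right stands one neutral molecule, `C=C[C@H:6]1[N:4](C)[O:2][CH2:8][O:3]1`, whose five-membered ring consists of C6, N4, O2, C8 and O3. Two bonds are new: C6-O3 forms between the nitrone carbon and the formaldehyde oxygen, and O2-C8 forms between the nitrone oxygen and the formaldehyde carbon. C6-N4 drops to a single bond, and O3-C8 drops to a single bond. The formal charges on N4 and O2 are gone from the product. An ethenyl group sits at C6 and a methyl group at N4, while C8 bears hydrogens alone. C6 is a stereocentre in the product, drawn as one configuration. The class is one in which two molecules become one; the level is B3LYP-D3(BJ)/def2-SVP in the gas phase, for geometries and harmonic frequencies too; both reaction energies are differences between the separate, relaxed molecules of the two sides, product side less reactant side; 298.15 K, every species an ideal gas at 1 atm. This step's reaction energy: -14.4 kcal/mol in electronic energy, 2.2 kcal/mol in free energy; the correction is +16.6 kcal/mol. The entropy term alone comes to +13.4 kcal/mol: the product is one molecule where two moved and turned freely, and that motion is now vibration; zero-point energy and thermal enthalpy make up the other +3.2 kcal/mol of the correction. Taking every class together, over 22,021 computed steps in which two molecules become one, none larger than 28 non-hydrogen atoms, around a median of +18.1 kcal/mol, four in five of the corrections lie from +16.1 kcal/mol to +19.7 kcal/mol; without a class to go by, the estimate is the electronic reaction energy plus 18.1 kcal/mol, give or take 2.0 kcal/mol. The margin is too narrow for some kinds of joining, though, whose correction is only about 15 kcal/mol. In this class by itself 36 steps are counted: a median correction of +18.1 kcal/mol, with four in five from +17.3 kcal/mol to +18.7 kcal/mol; the step told here stands under that range. The finer rule puts the reaction energy in free energy of a further step of the class at its electronic reaction energy plus 18.1 kcal/mol, margin 0.8 kcal/mol (how far that range reaches from its median); a margin here is on the correction alone, not on the reaction energy's own accuracy. For this step the coarser estimate is 3.7 kcal/mol, the computed value 2.2 kcal/mol: 1.5 kcal/mol away, inside the coarser rule's margin of 2.0 kcal/mol. By the class's rule the estimate is -14.4 kcal/mol plus 18.1 kcal/mol, or 3.7 kcal/mol: a gap of 1.5 kcal/mol to the computed 2.2 kcal/mol, outside that rule's margin of 0.8 kcal/mol; on this step neither rule is the closer. On the same geometries ωB97M-V/def2-TZVP gives this step an electronic reaction energy of -21.4 kcal/mol. In free energy that makes -4.8 kcal/mol, so the sign there depends on the level.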